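`C[C@@H:2]([OH:4])[CH2:8][CH2:6]C=O`

H4-H6 has to form, and C6-H6, C2-C8 and O4-H4 have to break in `C[C@@H:2]([OH:4])[CH2:8][CH2:6]C=O>>C[CH:2]=[O:4].O=C[CH:6]=[CH2:8].[H][H]`. The class of this step gathers steps that start from one molecule, drawn from two public data sets and recomputed alike, in each of which, as here, a hydrogen-hydrogen bond forms, a carbon-carbon bond breaks, a carbon-hydrogen bond breaks, a hydrogen-oxygen bond breaks, a carbon-carbon single bond becomes a double bond and a carbon-oxygen single bond becomes a double bond. Of a structure only the changing bonds, and which of them have an atom in common, decide on membership; 8 non-hydrogen atoms is the largest member's size.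

The reactant `C[C@@H:2]([OH:4])[CH2:8][CH2:6]C=O` is a hydroxy aldehyde, an open chain of five carbons with a methyl group at one end and a formyl group at the other. C2 is a stereocentre as drawn and bears the methyl group, a hydrogen and the hydroxyl oxygen O4, which carries H4. C8 is a methylene carbon between C2 and C6. C6 is a second methylene carbon, carries H6 and bears the formyl group. O4 and C6 stand three bonds apart along the chain, through C2 and C8.

C2-C8 breaks, and the chain parts in two. O4-H4 and C6-H6 break, and H4-H6 forms. C2-O4 rises to a double bond, and C8-C6 rises to a double bond. The three products are acetaldehyde `C[CH:2]=[O:4]`, in which C2 bears the methyl group, a hydrogen and the carbonyl oxygen O4; acrolein `[CH2:8]=[CH:6]C=O`, in which C8 is a terminal methylene carbon and C6 keeps the formyl group; and dihydrogen `[H][H]`. At the saddle point the reacting atoms form a ring of six atoms: O4, H4, H6, C6, C8 and C2.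

Gas phase, electronic energies, barriers from the minimum at the reactant end of the path; the geometries come from B3LYP-D3(BJ)/def2-SVP. From M06-2X/def2-TZVP to ωB97M-V/def2-TZVP this step's barrier goes from 91.2 kcal/mol to 91.5 kcal/mol: by +0.3 kcal/mol. The class's own record, 42 steps computed alike: a median move of +0.2 kcal/mol, eight of ten from -1.0 kcal/mol to +0.6 kcal/mol: this step lies inside that span. In the median the class hardly moves, by +0.2 kcal/mol: what matters is the allowance; what carries over to a next step computed alike is the barrier at M06-2X/def2-TZVP plus the class's median, with an allowance of 1.2 kcal/mol, as an estimate of the barrier at ωB97M-V/def2-TZVP: eight of ten or more of the counted steps lay inside. This step itself: 91.2 kcal/mol at M06-2X/def2-TZVP against 91.5 kcal/mol at ωB97M-V/def2-TZVP, 0.3 kcal/mol apart; with the median added 91.4 kcal/mol, 0.1 kcal/mol apart: within the allowance. This step is one of the 42 steps counted.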